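Which groups sit on the reacting atoms of `C[C:3](Cl)=[C:5]=O.FC(F)[CH:8]=[O:9]>>C[C@@:3]1(Cl)[C:5](=O)[O:9][C@@H:8]1C(F)F`? C3 carries a methyl group and a chlorine atom, and it is doubly bonded to C5. C5 carries only one further double bond, to an oxygen atom that has no label. The partner `CC(Cl)=C=O` is a ketene. In the partner `[O:9]=[CH:8]C(F)F`, an aldehyde, C8 carries one hydrogen and a difluoromethyl group and is doubly bonded to O9.

Which bonds have to change? Each partner offers a pair of neighbouring atoms: C3 and C5 on one side, C8 and O9 on the other. In the product `C[C@@:3]1(Cl)[C:5](=O)[O:9][C@@H:8]1C(F)F`, C3-C8 forms and C5-O9 forms, so two new bonds join the pairs. In the same step, C3-C5 drops to a single bond and C8-O9 drops to a single bond.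

What does the product look like as drawn? Walking from C3 to C5, on to O9, on to C8 and back to C3 closes a four-membered ring, and this ring is a lactone with C5 as its carbonyl carbon. C3 now has four different groups: methyl, chlorine, C5 and C8. C8 also has four: hydrogen, difluoromethyl, O9 and C3. Both centres are drawn with a defined configuration. Neither the partners nor the product carry a formal charge on any atom.

How high is the saddle point of this step?

No structure was relaxed in a solvent: each number there rests on single points at the gas-phase geometries and is set against the gas phase; energies are electronic, at B3LYP-D3(BJ)/def2-SVP, the barrier counted from the complex of the two partners; 0.5 kcal/mol or less counts as about the same. The calculation gives this step a barrier of 27.0 kcal/mol in the gas phase. The chlorine atom stays on C3 and the difluoromethyl group stays on C8 from one end of the step to the other.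

With the conductor-like model, acetonitrile lowers the barrier by 0.5 kcal/mol; toluene lowers it by 0.3 kcal/mol: both count as about the same as in the gas phase. With SMD, acetonitrile lowers the barrier by 0.7 kcal/mol; toluene lowers it by 0.2 kcal/mol: the second counts as about the same as in the gas phase. The unlabelled oxygen stays on C5 and becomes the carbonyl oxygen of the product ring.

For each solvent the two continuum models, the conductor-like one and SMD, give barriers within 0.5 kcal/mol of each other. By charge is meant the IAO charge.

The labelled atoms are C3, which bears the methyl group and the chlorine atom, C5, which bears the unlabelled oxygen, C8, which bears the difluoromethyl group, and O9; at them C3-C8 forms, C5-O9 forms, C3-C5 drops to a single bond and C8-O9 drops to a single bond. The labelled atoms bear 0.13 e less charge, whatever its sign, at the transition state than at the reactant end of the path. Take 100 steps computed alike whose labelled atoms bear over 0.10 e less charge, signs aside, at the transition state: acetonitrile in the conductor-like model lowers the barrier in 31 of them, leaves it about the same in 36 and raises it in 33; this step is among the 36 with about the same barrier; in SMD acetonitrile lowers this step's barrier.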